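`N#Cc1ccc(/[N:8]=[CH:4]/[O:2][c:5]2ccccc2)cc1`

Question: which bonds change, between which atoms, in the rearrangement of this aryl imidate, and what barrier does the step have?

A phenyl ring with a cyano group para to the nitrogen sits on N8, and an unsubstituted phenyl ring sits on O2 through its ring carbon C5, in the reaction `N#Cc1ccc(/[N:8]=[CH:4]/[O:2][c:5]2ccccc2)cc1>>N#Cc1ccc([N:8]([CH:4]=[O:2])[c:5]2ccccc2)cc1`. As drawn, from left to right, this step is a Chapman rearrangement.

The reactant `N#Cc1ccc(/[N:8]=[CH:4]/[O:2][c:5]2ccccc2)cc1` is one neutral molecule, and the drawing carries a formal charge on none of its atoms. Its reacting atoms form the chain N8, C4, O2, C5. C4 is the imidate carbon: it carries one hydrogen, a double bond to N8 and a single bond to O2. N8 has that double bond and a single bond to the cyano-bearing ring, and it carries no hydrogen. O2 has two single bonds, one to C4 and one to C5. C5 belongs to a six-membered benzene ring, and both ring carbons next to it carry hydrogen. The cyano group stands on the other ring, opposite the carbon bonded to N8, and its atoms are outside the reacting set.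

Four bonds change. C5-O2 breaks and C5-N8 forms, so the phenyl ring changes its attachment from oxygen to nitrogen. O2-C4 rises to a double bond, and C4-N8 drops to a single bond. The hydrogen on C4 and the bond from N8 to the cyano-bearing ring stay as drawn, and reactant and product are isomers.

The product `N#Cc1ccc([N:8]([CH:4]=[O:2])[c:5]2ccccc2)cc1` is a formamide. New in it are the C5-N8 bond and the double bond between C4 and O2; N8 now bears C4 and two aryl rings, and O2 is a carbonyl oxygen.

In this class one molecule passes through the saddle point; level, geometries and harmonic frequencies: B3LYP-D3(BJ)/def2-SVP; an ideal gas, 298.15 K, 1 atm; barriers count from the reactant at its lowest located minimum. Added here are the changes in zero-point energy and thermal enthalpy and the entropy term, which is minus the temperature times the change in entropy. In electronic energy 45.0 kcal/mol, in free energy 43.7 kcal/mol: this reaction's correction comes to -1.3 kcal/mol. 127 reactions of the class are counted: their median correction is -1.0 kcal/mol, and four of five run from -1.7 kcal/mol to -0.5 kcal/mol; here it lies inside that range. What to try on a further reaction of the class: take off 1.0 kcal/mol, allow a margin of 0.7 kcal/mol; at least four cases in five stayed inside that. What the median correction gives here, 44.0 kcal/mol, misses the computed 43.7 kcal/mol by 0.3 kcal/mol: inside the margin.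

How often such an estimate holds was counted on some computed cases of the class; for further cases it may hold less often.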